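I start from the drawing: `F/[CH:6]=[CH:10]/[CH:5]=[CH:3]\[CH:11]=[CH:7]/[CH:9]=[CH2:1]>>F[C@@H:6]1[CH2:1]\[CH:9]=[CH:7]/[CH:11]=[CH:3]\[CH:5]=[CH:10]/1`.

One bond has to be made, C1-C6. C6 carries the fluorine and stands at one end of the chain. C1 is the methylene carbon at the other end. Joined, they close a ring of eight carbons. Now I walk along the chain and do the bookkeeping. C10-C6 drops to a single bond. C5-C10 rises to a double bond. C3-C5 drops to a single bond. C11-C3 rises to a double bond. C7-C11 drops to a single bond. C9-C7 rises to a double bond. C1-C9 drops to a single bond. I commit to that drawing of the electrons and move on.

The step drawn here, read from left to right, is an 8 pi electrocyclic ring closure of an octatetraene.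

The barrier is counted from the lowest conformer of the tetraene; the reactant end of the computed path is a coiled form of the chain that lies above that conformer, so the small height over that end is not the barrier of the reaction.

Now the structures behind the energies. I take the saddle point and the minima on both sides as optimised at B3LYP-D3(BJ)/def2-SVP. Every other level here is a single point on those structures. My questions are plain. How high is the barrier at the level that produced the structures? What does each other level give for the barrier and for the reaction energy? How far does each shift?

I fix the convention before any energy: the level is B3LYP-D3(BJ)/def2-SVP in the gas phase, the energies are given in electronic energy and a barrier is counted from the reactant at its lowest located minimum, unless something else is named.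

I begin with the level of the structures. The calculation gives a 12.5 kcal/mol barrier in electronic energy above the reactant at its lowest located minimum at B3LYP-D3(BJ)/def2-SVP in the gas phase. For the whole step I write down a -12.2 kcal/mol reaction energy in electronic energy between the reactant and the product, each at its lowest located minimum at B3LYP-D3(BJ)/def2-SVP in the gas phase.

Next I swap the basis set alone, to B3LYP-D3(BJ)/6-31G(d). This single point yields an 11.9 kcal/mol barrier in electronic energy above the reactant at its lowest located minimum at B3LYP-D3(BJ)/6-31G(d)//B3LYP-D3(BJ)/def2-SVP in the gas phase. For the whole step I note a -12.8 kcal/mol reaction energy in electronic energy between the reactant and the product, each at its lowest located minimum at B3LYP-D3(BJ)/6-31G(d)//B3LYP-D3(BJ)/def2-SVP in the gas phase. Set against B3LYP-D3(BJ)/def2-SVP, B3LYP-D3(BJ)/6-31G(d)//B3LYP-D3(BJ)/def2-SVP moves the barrier, counted from the reactant at its lowest located minimum, by 0.6 kcal/mol: the two values count as about the same; both barriers are in electronic energy in the gas phase.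

Now I turn to PBE0-D3(BJ)/def2-TZVP. Here I find a 12.8 kcal/mol barrier in electronic energy above the reactant at its lowest located minimum at PBE0-D3(BJ)/def2-TZVP//B3LYP-D3(BJ)/def2-SVP in the gas phase. The step as a whole comes with a -14.8 kcal/mol reaction energy in electronic energy between the reactant and the product, each at its lowest located minimum at PBE0-D3(BJ)/def2-TZVP//B3LYP-D3(BJ)/def2-SVP in the gas phase. Set against B3LYP-D3(BJ)/def2-SVP, PBE0-D3(BJ)/def2-TZVP//B3LYP-D3(BJ)/def2-SVP moves the barrier, counted from the reactant at its lowest located minimum, by 0.3 kcal/mol: the two values count as about the same; both barriers are in electronic energy in the gas phase.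

One level remains, M06-2X/def2-TZVP. I take down a 15.8 kcal/mol barrier in electronic energy above the reactant at its lowest located minimum at M06-2X/def2-TZVP//B3LYP-D3(BJ)/def2-SVP in the gas phase. Beside it I set a -14.2 kcal/mol reaction energy in electronic energy between the reactant and the product, each at its lowest located minimum at M06-2X/def2-TZVP//B3LYP-D3(BJ)/def2-SVP in the gas phase. Set against B3LYP-D3(BJ)/def2-SVP, M06-2X/def2-TZVP//B3LYP-D3(BJ)/def2-SVP raises the barrier, counted from the reactant at its lowest located minimum, by 3.3 kcal/mol; both barriers are in electronic energy in the gas phase.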